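Student: When somebody quotes the barrier of this cycloaddition, which number do they mean?

Tutor: Start with the two molecules, `CS[c:6]1[cH:1][cH:5][cH:4]o1` and `[O:9]=[CH:7]C1CC1`. In the five-membered ring C6 carries the methylthio group and sits next to the ring oxygen; C4, on the other side of that oxygen, carries a hydrogen. C7 is the aldehyde carbon, bonded to a cyclopropyl ring and doubly bonded to O9. In the step, C6-C7 forms and C4-O9 forms, C1-C5 rises to a double bond, and C7-O9 drops to a single bond. The product is `CS[C@@]12C=C[C@@H](O[C@H]1C1CC1)O2`, and the reacting atoms form a ring of six atoms at the endo transition state.

The forecaster reasoned that the aldehyde has no withdrawing group to activate it and that the furan would have to give up its ring stabilisation on the way up. It therefore expected a climb above that of an activated alkene partner. For the energy of reaction the forecaster argued that two new single bonds would be set against the lost pi bonds and the lost ring stabilisation, so that the step should end somewhat downhill.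

Now a convention is needed: unless something else is named, an energy here is an electronic energy at ωB97M-V/def2-TZVP on geometries from B3LYP-D3(BJ)/def2-SVP in the gas phase, and a barrier is counted from the separated molecules. In that convention the saddle point stands for a 27.8 kcal/mol barrier in electronic energy above the separated molecules at ωB97M-V/def2-TZVP//B3LYP-D3(BJ)/def2-SVP in the gas phase. The blind forecast of 30.0 kcal/mol for the barrier in electronic energy above the separated molecules at ωB97M-V/def2-TZVP//B3LYP-D3(BJ)/def2-SVP in the gas phase came out 2.2 kcal/mol too high. Between the two sides the calculation finds a reaction energy in electronic energy between the separate, relaxed molecules of the two sides at ωB97M-V/def2-TZVP//B3LYP-D3(BJ)/def2-SVP in the gas phase that comes to 3.6 kcal/mol. On that quantity, the blind forecast of -8.0 kcal/mol for the reaction energy in electronic energy between the separate, relaxed molecules of the two sides at ωB97M-V/def2-TZVP//B3LYP-D3(BJ)/def2-SVP in the gas phase came out 11.6 kcal/mol too low.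

Next, change the kind of energy step by step. With the vibrations in their ground state, going from electronic energy to electronic energy with zero-point energy at B3LYP-D3(BJ)/def2-SVP in the gas phase raises the barrier, counted from the separated molecules, by 1.4 kcal/mol. One step on, going from electronic energy to enthalpy at B3LYP-D3(BJ)/def2-SVP in the gas phase moves the barrier, counted from the separated molecules, by 0.5 kcal/mol, which counts as about the same. The free energy is another matter, and the same saddle point is then quoted as a 43.2 kcal/mol barrier in free energy (harmonic, 1 atm) above the separated molecules at ωB97M-V/def2-TZVP//B3LYP-D3(BJ)/def2-SVP in the gas phase. With the low modes treated differently it becomes a 43.4 kcal/mol barrier in free energy (low modes after Grimme, 1 atm) above the separated molecules at ωB97M-V/def2-TZVP//B3LYP-D3(BJ)/def2-SVP in the gas phase. A standard state fixes the concentration or pressure at which each species is counted, and for dissolved species the usual choice is one mole per litre. With that choice one reads a 41.3 kcal/mol barrier in free energy (harmonic, 1 M) above the separated molecules at ωB97M-V/def2-TZVP//B3LYP-D3(BJ)/def2-SVP in the gas phase.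

Finally, the starting point of the count. The two partners can form a complex, and from there the same saddle point means a 31.0 kcal/mol barrier in electronic energy above the complex of the two partners at ωB97M-V/def2-TZVP//B3LYP-D3(BJ)/def2-SVP in the gas phase.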